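`[CH2:4]=[N+:7]=[N-:6].CC(=O)c1ccc([C:9]#[CH:3])cc1>>CC(=O)c1ccc([C:9]2=[CH:3][CH2:4][N:7]=[N:6]2)cc1`

`[CH2:4]=[N+:7]=[N-:6].c1coc([C:9]#[CH:3])n1>>c1coc([C:9]2=[CH:3][CH2:4][N:7]=[N:6]2)n1`

One class holds both reactions shown: taken from left to right as drawn, either one is a 1,3-dipolar cycloaddition of a diazo compound to an alkyne.

The single change between the two structures is the group on C9. The 4-acetylphenyl member carries there a benzene ring with an acetyl group para to the point of attachment; the oxazol-2-yl member carries an oxazole ring, joined through the carbon between its oxygen and its nitrogen. The left-hand side of each reaction holds two separate molecules. One is the diazo compound, in which the methylene carbon C4 is doubly bonded to the positively charged N7, and N7 to the negatively charged N6. The other is the terminal alkyne, with C3, which bears hydrogen, triple-bonded to C9. The right-hand side holds one molecule, with a five-membered ring that runs from C9 through C3, C4, N7 and N6 and back to C9. Two bonds stand there that the left-hand side lacks: C4-C3 forms and N6-C9 forms. C4-N7 drops to a single bond, C3-C9 is drawn double where it was triple, and the formal charges on N7 and N6 are gone. In both members the group sits directly on C9, an atom whose bonds change: an alkyne carbon on the left, and on the right a ring carbon bonded to N6 and C3.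

The same structures, optimised at B3LYP-D3(BJ)/def2-SVP, are used for both kinds of energy, and the harmonic frequencies come from that level; reaction energies are ranked with their signs, the more negative being the lower, and not ranked at 1.0 kcal/mol or less apart; neither the level nor the medium changes: each number is a reaction energy at B3LYP-D3(BJ)/def2-SVP in the gas phase; right-hand side less left-hand side, taken between the separate, relaxed molecules of the two sides: that is either member's reaction energy; in the free energies the temperature is 298.15 K and each molecule is an ideal gas at 1 atm; both reactions join two molecules into one; the entropy lost with the free motion of two molecules enters only the free energy, with a plus sign. Taken in electronic energy, the reaction energy is -56.3 kcal/mol in the 4-acetylphenyl member's case and -57.3 kcal/mol in the oxazol-2-yl member's; neither is named as the lower, since 1.0 kcal/mol is too close to call. The 4-acetylphenyl member has a reaction energy of -38.8 kcal/mol in free energy, the oxazol-2-yl member one of -40.0 kcal/mol; the oxazol-2-yl member's reaction energy is the lower of the two, by 1.2 kcal/mol. On paper, the oxazol-2-yl member's reaction forwards and the 4-acetylphenyl member's backwards add up to an exchange, whose energy is the oxazol-2-yl member's reaction energy less the 4-acetylphenyl member's. From electronic energy to free energy, +17.5 kcal/mol is the shift of the 4-acetylphenyl member's reaction energy and +17.3 kcal/mol that of the oxazol-2-yl member's; that takes the difference from -1.0 kcal/mol to -1.2 kcal/mol: a change of 0.2 kcal/mol. From 315 reactions of this class 329 pairs were formed and counted: by size, reaction energies shift by 17.5 kcal/mol in the median and differences change by 0.5 kcal/mol; eight in ten differences change by no more than 1.3 kcal/mol; ranking is possible in electronic energy for 261 pairs: in free energy the ranking comes out the same in 231, opposite in none, too close to call in 30; the pairs counted for the class include this pair. For one more pair from the class, take the difference as it stands in electronic energy and use that value in free energy: eight pairs out of ten stay within 1.3 kcal/mol; the ranking is kept in 231 of 261 ranked pairs; for a single reaction energy the median shift is 17.5 kcal/mol: at least twice a difference's 0.5 kcal/mol; the counts compare one setting with the other and give no verdict on the harmonic treatment. Carried over unchanged, this pair's difference would be off by 0.2 kcal/mol, within the 1.3 kcal/mol allowed; the call is too close in electronic energy; in free energy the lower reaction energy belongs to the oxazol-2-yl member.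

How often such an estimate holds was counted on some computed cases of the class; for further cases it may hold less often.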